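Both reactants are allyl vinyl ethers: `C[Si](C)(C)/[CH:9]=[CH:5]/[O:4][CH2:8]/[CH:3]=[CH:2]\C` carries a trimethylsilyl group and `CC/[CH:9]=[CH:5]/[O:4][CH2:8]/[CH:3]=[CH:2]\C` an ethyl group, and nothing else differs between them. In each, O4 joins the vinyl carbons C5 and C9 to the allyl carbons C8, C3 and C2, and C2 bears a methyl group. The varied group stands on C9, the vinyl terminus, bonded to that atom through silicon in one member and through a methylene carbon in the other. C9 is itself a reacting atom that gains a bond. C9-C2 forms and O4-C8 breaks in the same step. C5-O4 rises to a double bond and C8-C3 rises to a double bond, whereas C9-C5 drops to a single bond and C3-C2 drops to a single bond. The reacting atoms form a ring of six atoms at the transition state, in a boat shape.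

The forecaster reasoned that the deciding difference would be electronic. The forecaster expected the oxygen end to gain electron density as the carbon-oxygen bond lengthened, and expected C9 to share in that negative character. The forecaster argued that silicon on such a carbon would stabilise this character through its acceptor orbitals, and that an ethyl group would slightly disfavour it. The forecaster concluded that the trimethylsilyl member would have the lower barrier, and it guessed a definite size for the gap between the two.

Unless something else is named, an energy here is an electronic energy at ωB97M-V/def2-TZVP on geometries from B3LYP-D3(BJ)/def2-SVP in the gas phase, and a barrier is counted from the reactant at its lowest located minimum. On the direction of the effect, the blind forecast that the trimethylsilyl member would have the lower barrier does not hold: the barrier in electronic energy above the reactant at its lowest located minimum at ωB97M-V/def2-TZVP//B3LYP-D3(BJ)/def2-SVP in the gas phase for the trimethylsilyl member, 38.8 kcal/mol, is higher than that for the ethyl member, 37.5 kcal/mol. The blind forecast of 2.0 kcal/mol for the gap by which the trimethylsilyl member would lie below the other, both barriers taken in electronic energy above the reactant at its lowest located minimum at ωB97M-V/def2-TZVP//B3LYP-D3(BJ)/def2-SVP in the gas phase, came out 3.3 kcal/mol too large. Going from the ethyl group to the trimethylsilyl group on C9, the barrier in electronic energy above the reactant at its lowest located minimum at ωB97M-V/def2-TZVP//B3LYP-D3(BJ)/def2-SVP in the gas phase of the trimethylsilyl member lies 1.3 kcal/mol above that of the ethyl member.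

The transition states come next. By bond order is meant the Wiberg bond order in the IAO basis, by charge the IAO charge, at B3LYP-D3(BJ)/def2-SVP. The bond that ends on the carbon with the varied group is C9-C2, and its partner in the step is O4-C8. O4-C8 is further along than C9-C2 at the transition state of the trimethylsilyl member, and at the transition state of the ethyl member, C9-C2 is less advanced than O4-C8. Across the pair, the two members are about the same in the share of its change in bond order that C9-C2 has made, the share of its change in bond order that O4-C8 has made, the charge on O4, the charge on C8 and the charge on C2, all at the transition state. On the position along the path, the transition state is central in both members. C9 is the atom that carries the varied group, and there the charge on C9 at the transition state of the ethyl member, -0.18 e, is more positive than that at the transition state of the trimethylsilyl member, -0.49 e.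

The products are `[CH2:8]=[CH:3][C@@H:2](C)[C@@H:9]([CH:5]=[O:4])[Si](C)(C)C` and `[CH2:8]=[CH:3][C@H:2](C)[C@H:9]([CH:5]=[O:4])CC`, aldehydes in which the varied group stays on C9. For the step as a whole, the reaction energy in electronic energy between the separate, relaxed molecules of the two sides at ωB97M-V/def2-TZVP//B3LYP-D3(BJ)/def2-SVP in the gas phase for the trimethylsilyl member, -14.4 kcal/mol, is higher than that for the ethyl member, -16.2 kcal/mol. A second reading of the barriers comes with a barrier for the trimethylsilyl member of 32.1 kcal/mol in electronic energy above the reactant at its lowest located minimum at B3LYP-D3(BJ)/def2-SVP in the gas phase. Beside it stands a barrier for the ethyl member of 31.1 kcal/mol in electronic energy above the reactant at its lowest located minimum at B3LYP-D3(BJ)/def2-SVP in the gas phase.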